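In `CC(C)(C)[N+:9](=[CH2:6])[O-:7].C[C:5]#[CH:2]>>CC(C)(C)[N:9]1[CH2:6][CH:2]=[C:5](C)[O:7]1`, the bonds to be made are C6-C2 and O7-C5. On the side of what is lost, C6-N9 drops to a single bond, and C2-C5, drawn triple in the alkyne, is drawn double in the product. As drawn, from left to right, this step is a 1,3-dipolar cycloaddition of a nitrone to an alkyne. In the nitrone, N9 bears a formal positive charge and O7 a formal negative charge. N9 is double-bonded to the methylene end C6 and also carries a tert-butyl group. Its partner is propyne, a terminal alkyne in which C2 bears one hydrogen and C5 bears a methyl group. The drawing pairs the ends in one specific way: the methylene end C6 meets the hydrogen-bearing C2, and O7 meets the methyl-bearing C5. The product is a single molecule with a ring of five atoms, running from N9 through C6, C2 and C5 to O7 and back to N9. It carries no formal charges. The ring's one double bond lies between C2 and C5, and C5 bears both O7 and the methyl group. The comparison is of electronic energies in the gas phase; the geometries come from B3LYP-D3(BJ)/def2-SVP and stay the same at both levels; a reaction energy is the difference between the separate, relaxed molecules of the two sides. This step's reaction energy reads -48.1 kcal/mol at M06-2X/def2-TZVP and -50.6 kcal/mol at ωB97M-V/def2-TZVP: a shift of -2.5 kcal/mol. In this class, with 416 steps counted, the median shift is -2.8 kcal/mol and eight of ten fall between -3.7 kcal/mol and -1.9 kcal/mol; this step, one of those counted, lies inside that span. For a further step of this class, take 2.8 kcal/mol off the value at M06-2X/def2-TZVP, and the result estimates that step's reaction energy at ωB97M-V/def2-TZVP, with a margin of 0.9 kcal/mol, as far as that span reaches from the median; the margin tells how well the one level can stand in for the other in this class, not how accurate either is. This step by the rule: -48.1 kcal/mol less 2.8 kcal/mol comes to -50.9 kcal/mol; the value computed at ωB97M-V/def2-TZVP is -50.6 kcal/mol; the two values lie 0.3 kcal/mol apart, inside the margin.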